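What barrier and what transition state does the calculation give for the step `CNC(=O)[C:4](=[CH2:5])/[CH:11]=[CH:3]\[CH:10]=[CH:6]/[CH3:1]>>CNC(=O)/[C:4]([CH3:5])=[CH:11]/[CH:3]=[CH:10]\[CH:6]=[CH2:1]`?

The forecaster could see only the two structures, the bonds that change, the level, the medium and the question; it could see no number of the calculation. The step drawn here, read from left to right, is a [1,7]-sigmatropic hydrogen shift.

The drawing gives the following. In the reactant, C1 is a methyl carbon bonded to C6, and C5 is a methylene end bonded to C4. The chain between them runs through C6, C10, C3, C11 and C4, and C4 also bears the amide group. C6-C10, C3-C11 and C4-C5 are drawn double. H1-C1 breaks and H1-C5 forms. C6-C10, C3-C11 and C4-C5 each drop to a single bond, while C1-C6, C10-C3 and C11-C4 each rise to a double bond. C5 ends up as a methyl carbon and C1 as a methylene end, and the amide group stays on C4.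

The forecaster reasoned that neither side would be strongly favoured, with a conjugated chain and the same amide group on either side. It reasoned that the transition state should therefore sit midway, with H1 shared equally between C1 and C5. The forecaster pictured H1 bridging C1 and C5 in a cyclic delocalized transition state. The forecaster argued that a long flexible chain would make such a shift costly, and that the delocalized cycle would win part of this cost back. The forecaster thought that the amide carbonyl on C4 would lower the barrier a little. The forecaster inferred a barrier from these costs and gains. It assumed that H1-C1 and H1-C5 would stretch to the same length.

The calculation comes next, beginning with the energies. What follows is enthalpy at ωB97M-V/def2-TZVP on geometries from B3LYP-D3(BJ)/def2-SVP in the gas phase wherever nothing else is named, with each barrier counted from the minimum at the reactant end of the path. For the whole shift the calculation gives a 1.4 kcal/mol reaction energy in enthalpy between the minima at the two ends of the path at ωB97M-V/def2-TZVP//B3LYP-D3(BJ)/def2-SVP in the gas phase. The climb comes out as a 21.0 kcal/mol barrier in enthalpy above the minimum at the reactant end of the path at ωB97M-V/def2-TZVP//B3LYP-D3(BJ)/def2-SVP in the gas phase. The blind forecast of 23.0 kcal/mol for the barrier in enthalpy above the minimum at the reactant end of the path at ωB97M-V/def2-TZVP//B3LYP-D3(BJ)/def2-SVP in the gas phase lies 2.0 kcal/mol over the calculated value and counts as a hit.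

What does the path look like between its two ends? The path has a single stage.

How far does H1 move away from C1? The optimised reactant has H1-C1 measuring 1.10 Å at the reactant end of the path. Along the path this bond reaches H1-C1 measuring 1.36 Å at the transition state. The forecast of 1.42 Å for H1-C1 is 0.06 Å longer than the calculated value and counts as a hit.

And on the receiving side? The saddle point has H1-C5 measuring 1.36 Å. The forecast of 1.42 Å for H1-C5 is 0.06 Å longer than the calculated value and counts as a hit. The finished bond stands at H1-C5 measuring 1.11 Å at the product end of the path. Side by side, H1-C5 at the transition state, 1.36 Å, and H1-C1, 1.36 Å, are about the same.

Lengths are one measure of the shift, and bond orders are another. Charges are IAO charges and bond orders are Wiberg bond orders in the IAO basis, at B3LYP-D3(BJ)/def2-SVP. The two bonds to the migrating hydrogen show H1-C1 with a bond order of 0.46 at the transition state and H1-C5 with a bond order of 0.45.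

Now the chain. The three bonds drawn double in the reactant appear as C6-C10 with a bond order of 1.47, C3-C11 with a bond order of 1.44 and C4-C5 with a bond order of 1.34. The three bonds drawn single there appear as C1-C6 with a bond order of 1.35, C10-C3 with a bond order of 1.40 and C11-C4 with a bond order of 1.39.

The motion across the saddle point remains to be described. The calculation assigns it a single imaginary frequency of 1398i cm-1. Of the stretching of the two forming and breaking bonds in the imaginary mode, H1-C5 makes up 50%.

How far has each of the two bonds to H1 come? H1-C1 stands at 52% of its change in bond order at the transition state, and H1-C5 stands at 49% of its change in bond order. The two forming and breaking bonds have made 50% of their change in bond order on average. The step has a synchronicity of 0.97 at the transition state. At the transition state, H1-C1 and H1-C5 are about equally far along. The blind forecast that the transition state would be central holds: this is a central transition state.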